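Take the drawing and ask what sits on the atoms that react: `O=[c:3]1[o:9][n:2][c:6](-[c:1]2ccc(C3CC3)nc2)[o:8]1>>O=[C:3]=[O:9].c1c[c:1]([N:2]=[C:6]=[O:8])cnc1C1CC1`. The step drawn here, read from left to right, is a loss of carbon dioxide from a dioxazolone to an isocyanate (the Lossen type).

What do you have on the left? One molecule, built on a five-membered ring of C3, O9, N2, C6 and O8. C3 is bonded to both ring oxygens, O9 and O8, and it also carries a carbonyl oxygen outside the ring, an atom with no label. N2 has no hydrogen: its two partners are O9 and, by a double bond, C6. And what hangs on C6? A pyridine ring, attached through its ring carbon C1. One ring carbon lies between C1 and the pyridine nitrogen, and the ring carbon on the other side of that nitrogen carries a cyclopropyl group.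

What do you have on the right? Two molecules. One is carbon dioxide, made up of C3, O9 and the unlabelled carbonyl oxygen. The other is the isocyanate, in which the pyridine ring with its cyclopropyl group now has C1 bonded to N2, N2 bonded to C6, and C6 bonded to O8.

Which bond is new? C1-N2 forms. Which bonds are gone? C1-C6 breaks, N2-O9 breaks and C3-O8 breaks. Between atoms that stay bonded, C6-O8 rises to a double bond and O9-C3 rises to a double bond.

By reaction energy is meant the difference between the separate, relaxed molecules of the two sides; the energies are electronic, in the gas phase; both levels are run on one set of geometries, from B3LYP-D3(BJ)/def2-SVP. At B3LYP/def2-SVP this step's reaction energy is -44.3 kcal/mol; at B3LYP-D3(BJ)/def2-SVP it is -40.8 kcal/mol; the shift is +3.5 kcal/mol. Over 256 counted steps of this class, the shift has a median of +3.5 kcal/mol, eight of ten from +3.2 kcal/mol to +4.2 kcal/mol; among those counted, this step lies inside that span. For a further step in this class, its reaction energy at B3LYP/def2-SVP plus 3.5 kcal/mol stands for the one at B3LYP-D3(BJ)/def2-SVP, with a margin of 0.7 kcal/mol (how far the span above reaches from its median); it is the shift's spread that the margin measures: how near either level comes to the true value is another matter. Worked on this step, -44.3 kcal/mol plus 3.5 kcal/mol makes -40.8 kcal/mol: the value at B3LYP-D3(BJ)/def2-SVP, to the tenth.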